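I start where the forecaster started, with the drawing: `C[Si](C)(C)C[C@H:7]1[CH:5]=[CH:2][CH2:1][O:4][C:9]1=O>>C[Si](C)(C)C/[CH:7]=[CH:5]/[CH:2]=[CH2:1].O=[C:9]=[O:4]`. The forecaster thought of one ring opening and shedding carbon dioxide. I read the atoms myself. The reactant holds a six-membered ring. C9 is the carbonyl carbon, bonded to C7 on one side and to the ring oxygen O4 on the other. O4 is bonded to C1. C1 is bonded to C2, C2 and C5 share the double bond, and C5 is bonded to C7. The trimethylsilylmethyl group hangs on C7. Going to the products, two bonds break: C7-C9 and C1-O4. C7-C5 rises to a double bond. C2-C1 rises to a double bond. C5-C2 drops to a single bond. O4-C9 rises to a double bond. As drawn, from left to right, this step is a retro-hetero-Diels-Alder loss of carbon dioxide from a 3,6-dihydro-2-pyranone to a diene.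

Now the forecaster's reasoning, step by step. The forecaster reasoned that two single bonds had to be largely broken before the new pi bonds and the carbon dioxide could repay anything. It judged the barrier from that cost. The forecaster reasoned that the carbon-silicon bond next to C7 would support C7 as C7-C9 stretched. That support should take something off the barrier. It should also let C7-C9 stretch the further of the two breaking bonds. The forecaster expected C1-O4 to stretch substantially as well, since it judged that bond polar and relatively weak. The forecaster expected the new pi system to be only part built at the top. The transition state should then sit near the middle of the path.

I leave the forecast there and turn to the climb. The level is ωB97X-D/def2-SVP//B3LYP-D3(BJ)/def2-SVP in the gas phase and the energies are given in electronic energy, unless something else is named; a barrier is counted from the minimum at the reactant end of the path. The calculation gives a 44.1 kcal/mol barrier in electronic energy above the minimum at the reactant end of the path at ωB97X-D/def2-SVP//B3LYP-D3(BJ)/def2-SVP in the gas phase. The blind forecast of 35.0 kcal/mol for the barrier in electronic energy above the minimum at the reactant end of the path at ωB97X-D/def2-SVP//B3LYP-D3(BJ)/def2-SVP in the gas phase came out 9.1 kcal/mol too low. For the overall balance, I write down a 0.3 kcal/mol reaction energy in electronic energy between the minima at the two ends of the path at ωB97X-D/def2-SVP//B3LYP-D3(BJ)/def2-SVP in the gas phase.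

Next, the carbon-carbon bond that must go. I begin with C7-C9 at 1.54 Å at the reactant end of the path. The saddle point then shows C7-C9 at 1.83 Å at the transition state. The forecast of 2.25 Å for C7-C9 came out 0.42 Å too long.

On to the carbon-oxygen bond. I note C1-O4 at 1.43 Å at the reactant end of the path. The optimised structure at the top has C1-O4 at 2.10 Å at the transition state. The forecast of 2.05 Å for C1-O4 came out 0.05 Å too short, which counts as a hit.

How far has each bond come? The bond orders are of Wiberg's kind, in the IAO basis and the charges are IAO charges, at B3LYP-D3(BJ)/def2-SVP. For the breaking pair I find a C7-C9 bond order of 0.55 at the transition state and a C1-O4 bond order of 0.32. The pi side comes next, with a C7-C5 bond order of 1.29, a C2-C1 bond order of 1.47 and an O4-C9 bond order of 1.52. The drawn double bond of the ring has a C5-C2 bond order of 1.44.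

I check the ring oxygen as well, and I set down -0.33 e on O4 at the reactant end of the path beside -0.41 e on O4 at the transition state. The carbonyl carbon gets the same check, with 0.51 e on C9 at the reactant end of the path beside 0.53 e on C9 at the transition state.

Now I put the breaking pair on a common scale. C7-C9 has made 41% of its change in bond order. C1-O4 has made 65% of its change in bond order. At the transition state, C1-O4 is further along than C7-C9. The forecast that C7-C9 would stretch the further of the two does not hold. What of the path as a whole? The path runs in one stage. Then the pair as one figure: the two breaking bonds have made 53% of their change in bond order on average at the transition state. One more look, at where the saddle point sits. The blind forecast that the transition state would be central holds: the transition state is central. With the geometries unchanged, a better level, ωB97M-V/def2-TZVP, gives this step a reaction energy of -3.1 kcal/mol. In electronic energy the step is therefore downhill, not uphill.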